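`C[NH:8][CH2:4][NH:9][CH:2]=O`

Three bonds carry this step by their atom labels: N8-C2 forms, while N9-C2 breaks and C4-N8 breaks. The starting molecule is `C[NH:8][CH2:4][NH:9][CH:2]=O`. In it the methylene carbon C4 links two nitrogen atoms: N8, which bears a methyl group and a hydrogen, and N9, which bears a hydrogen and the formyl carbon C2. The formyl group therefore has to pass from one nitrogen to the other, and the methylene carbon has to let go of the nitrogen that receives it. What remains of the old chain is C4 with N9, and C4-N9 rises to a double bond as the fragment leaves. The products are the imine `[NH:9]=[CH2:4]` and the formamide `C[NH:8][CH:2]=O`; the whole change reads `C[NH:8][CH2:4][NH:9][CH:2]=O>>[NH:9]=[CH2:4].C[NH:8][CH:2]=O`.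

The four reacting atoms are N8, C4, N9 and C2. In the reactant N8, C4, N9 and C2 stand in a chain, with N8 and C2 at its ends. At the saddle point the reacting atoms form a ring of four atoms, closed by the new contact between these two ends. No hydrogen changes its place, and the carbonyl oxygen and the methyl group stay on their atoms throughout.

The saddle point and the minima on both sides were optimised at B3LYP-D3(BJ)/def2-SVP in the gas phase; every other level enters as a single point on those structures. Two questions are open. How high is the barrier of such a four-membered exchange? And how does the number stand when the same structures are evaluated at the other levels? A convention is needed for what comes next: unless something else is named, an energy here is an electronic energy at B3LYP-D3(BJ)/def2-SVP in the gas phase, and a barrier is counted from the minimum at the reactant end of the path.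

At the geometry's own level the calculation finds a 68.3 kcal/mol barrier in electronic energy above the minimum at the reactant end of the path at B3LYP-D3(BJ)/def2-SVP in the gas phase. Leaving out the dispersion term yields a 69.0 kcal/mol barrier in electronic energy above the minimum at the reactant end of the path at B3LYP/def2-SVP//B3LYP-D3(BJ)/def2-SVP in the gas phase. The next single point returns a 68.7 kcal/mol barrier in electronic energy above the minimum at the reactant end of the path at M06-2X/def2-TZVP//B3LYP-D3(BJ)/def2-SVP in the gas phase. The remaining level comes to a 67.8 kcal/mol barrier in electronic energy above the minimum at the reactant end of the path at ωB97M-V/def2-TZVP//B3LYP-D3(BJ)/def2-SVP in the gas phase.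

The reaction energies are taken in the same sequence of levels. The step from the reactant minimum to the pair of products has a reaction energy of 19.1 kcal/mol in electronic energy between the minima at the two ends of the path at B3LYP-D3(BJ)/def2-SVP in the gas phase. The counterpart free of the dispersion term is a reaction energy of 17.6 kcal/mol in electronic energy between the minima at the two ends of the path at B3LYP/def2-SVP//B3LYP-D3(BJ)/def2-SVP in the gas phase. The two single points with the other basis set give a reaction energy of 19.4 kcal/mol in electronic energy between the minima at the two ends of the path at M06-2X/def2-TZVP//B3LYP-D3(BJ)/def2-SVP in the gas phase and a reaction energy of 18.3 kcal/mol in electronic energy between the minima at the two ends of the path at ωB97M-V/def2-TZVP//B3LYP-D3(BJ)/def2-SVP in the gas phase.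

Now the shifts of the barrier against the geometry's own level. At B3LYP-D3(BJ)/def2-SVP, in electronic energy, the D3(BJ) dispersion term moves the barrier, counted from the minimum at the reactant end of the path, by 0.8 kcal/mol, which counts as about the same. In electronic energy in the gas phase, the change from B3LYP-D3(BJ)/def2-SVP to M06-2X/def2-TZVP//B3LYP-D3(BJ)/def2-SVP moves the barrier, counted from the minimum at the reactant end of the path, by 0.4 kcal/mol, which counts as about the same. In electronic energy in the gas phase, the change from B3LYP-D3(BJ)/def2-SVP to ωB97M-V/def2-TZVP//B3LYP-D3(BJ)/def2-SVP moves the barrier, counted from the minimum at the reactant end of the path, by 0.5 kcal/mol, which counts as about the same.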